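Let us draw both ends and simply read them. On the left stands `NC[CH:3](O)[N+:2]#[C-:6]`, on the right `NC[CH:3](O)[C:6]#[N:2]`. C3 is a carbon with four different neighbours: a hydrogen, a hydroxyl group, an aminomethyl arm, and the two-atom unit made of N2 and C6. In the reactant that unit is tied to C3 through N2, which carries the formal positive charge, while the terminal C6 carries the formal negative one. In the product the same unit is turned round, C6 is the atom joined to C3, N2 is the terminal atom, and the formal charges are gone. The hydroxyl group and the aminomethyl arm are drawn the same on both sides.

The bookkeeping is brief. C3-N2 breaks. C3-C6 forms. N2 and C6 stay bonded to each other throughout, so at the transition state the reacting atoms C3, N2 and C6 close a ring of three atoms.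

What do we want to know? How high is the climb? Where along the path does the transition state lie? And how do the two changing bonds stand there relative to each other?

Two conventions go in the corner of the board. For energies, barriers are counted from the minimum at the reactant end of the path; unless something else is named they are given in electronic energy, in the gas phase, at B3LYP-D3(BJ)/def2-SVP. For the bonding, charges are IAO charges and bond orders are Wiberg bond orders in the IAO basis.

Now we walk along the path from the reactant end, and at each stop we look at the same things: the distance from C3 to N2, the distance from C3 to C6, and the energy. Our opening stop is on the reactant side, where we ask what hold N2 still has on C3 and what C6 has picked up: 24% into the stretch of the path in which the bonds change, the electronic energy at B3LYP-D3(BJ)/def2-SVP in the gas phase stands at 29.3 kcal/mol above the minimum at the reactant end of the path; C3-C6 is 2.24 Å long (bond order 0.15), C3-N2 is 1.74 Å long (0.63).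

Next we look for the top. In the calculation, the transition state lies at 54% of the stretch of the path in which the bonds change, and judged by how far the bond changes have come, the transition state is central. As for the two bonds there, at the transition state, C3-N2 is further along than C3-C6. We also ask whether anything interrupts the route, and the computed profile tells us that the path has a single stage.

Then we step over to the product side and put the same triangle under the lens, now watching what C6 holds of C3 and what remains to N2: 74% into the stretch of the path in which the bonds change, the electronic energy at B3LYP-D3(BJ)/def2-SVP in the gas phase stands at 31.7 kcal/mol above the minimum at the reactant end of the path; C3-C6 is 1.80 Å long (bond order 0.65), C3-N2 is 2.20 Å long (0.16).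

That leaves the height of the climb. The top of this path corresponds to a barrier in electronic energy above the minimum at the reactant end of the path at B3LYP-D3(BJ)/def2-SVP in the gas phase that comes to 37.7 kcal/mol. Beside it on the board we write the second evaluation on the same geometries, a barrier in electronic energy above the minimum at the reactant end of the path at ωB97M-V/def2-TZVP//B3LYP-D3(BJ)/def2-SVP in the gas phase that comes to 34.4 kcal/mol.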